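`CCOC(=O)[C@@H]1[C@@H](C)[C@@H:1]2[CH:6]=[CH:8][C@H:5]1[C:9](=O)[O:3]2`

C5-C9 and C1-O3 are the bonds that have to break, and no pair of atoms that starts unbonded has to be joined: `CCOC(=O)[C@@H]1[C@@H](C)[C@@H:1]2[CH:6]=[CH:8][C@H:5]1[C:9](=O)[O:3]2>>O=[C:9]=[O:3].CCOC(=O)[C@@H]1[C@@H](C)[CH:1]=[CH:6][CH:8]=[CH:5]1`.

The step drawn here, read from left to right, is a retro-Diels-Alder loss of carbon dioxide from the bicyclic adduct of a 2-pyrone and an alkene.

The reactant is an ethyl ester built on a bicycle, and I want its connectivity straight. The carbocycle has six members: C1, C6, C8, C5, then the ring carbon bearing the ethyl ester group, then the ring carbon bearing a methyl group, which closes back onto C1. C6 and C8 are the alkene carbons, each with one hydrogen, and they share the only carbon-carbon double bond in the molecule. C1 and C5 are the two bridgeheads, each also with one hydrogen. A lactone bridge spans them: C5 carries the carbonyl carbon C9, C9 carries its carbonyl oxygen and the ring oxygen O3, and O3 closes onto C1.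

When C5-C9 and C1-O3 break, the bridge leaves as carbon dioxide, and O3-C9 rises to a double bond, which gives C9 two doubly bonded oxygens. What stays behind is a cyclohexadiene: C5-C8 rises to a double bond, C6-C1 rises to a double bond, and C8-C6 drops to a single bond. C1 and C5 now bear one hydrogen each as alkene carbons, with a conjugated diene running from C1 to C5.

The geometries come from B3LYP-D3(BJ)/def2-SVP; the barriers, electronic energies in the gas phase, count from the reactant at its lowest located minimum.

At B3LYP/def2-SVP this step's barrier is 31.4 kcal/mol, at B3LYP-D3(BJ)/def2-SVP 31.5 kcal/mol: a move by +0.1 kcal/mol.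

Among the 244 steps of its class computed alike the median move is -0.3 kcal/mol; between -0.7 kcal/mol and +0.2 kcal/mol lie eight of ten: this step lies inside that span.

A small median move, -0.3 kcal/mol: the allowance is what to mind; take the barrier at B3LYP/def2-SVP of a next step computed alike and add the median of its class; the barrier at B3LYP-D3(BJ)/def2-SVP should lie within 0.5 kcal/mol of that: it held in eight of ten or more of these steps.

For this step the sum of 31.4 kcal/mol and the median is 31.1 kcal/mol; the barrier at B3LYP-D3(BJ)/def2-SVP is 31.5 kcal/mol, 0.4 kcal/mol away, within the allowance; without the median the distance is 0.1 kcal/mol; for this one step adding the median widens the miss.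

This step is itself among the 244 steps counted. With the geometries unchanged, a better level, ωB97M-V/def2-TZVP, gives this step a barrier of 38.7 kcal/mol.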